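`COC(OC)[C:8]1=[CH:4][CH2:7][CH2:5]1>>COC(OC)[C:8]([CH:4]=[CH2:7])=[CH2:5]`

`N#Cc1cccc([C:8]2=[CH:4][CH2:7][CH2:5]2)c1>>N#Cc1cccc([C:8]([CH:4]=[CH2:7])=[CH2:5])c1`

One class holds both reactions shown: taken from left to right as drawn, either one is an electrocyclic ring opening of a cyclobutene.

Same in the dimethoxymethyl member and the 3-cyanophenyl member: the four carbons C4, C5, C7 and C8, and what happens to their bonds. Each left-hand side is a cyclobutene, a four-membered carbon ring with one double bond and one substituent on a carbon of that double bond. In that ring, C8 is double-bonded to C4, C4 is joined to C7, C7 to C5, and C5 back to C8. Each right-hand side is an open-chain diene, with the chain running C5, C8, C4, C7 and a methylene at each end. C7-C5 breaks, so the ring is gone. C7-C4 rises to a double bond, C8-C5 rises to a double bond, and C4-C8 drops to a single bond.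

The one change between members is the group on C8. In the dimethoxymethyl member, C8 carries a carbon bearing one hydrogen and two methoxy groups. In the 3-cyanophenyl member, C8 carries a benzene ring through one ring carbon, and one further ring carbon separates that carbon from the one holding the cyano group. On both sides of both reactions, the group sits directly on C8, an atom whose bonds change.

The reaction energies compared are electronic ones, for the gas phase; lower means further towards the negative; at 1.0 kcal/mol or less apart, two reaction energies are too close to call; the structures of reactants and products were optimised once, at B3LYP-D3(BJ)/def2-SVP, and both levels use them; a reaction energy is, for both members, the difference between the reactant and the product, each at its lowest located minimum, left-hand side subtracted from right-hand side.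

For the reaction energy at B3LYP-D3(BJ)/def2-SVP the calculation returns -8.3 kcal/mol for the dimethoxymethyl member and -5.9 kcal/mol for the 3-cyanophenyl member: the dimethoxymethyl member is lower in reaction energy by 2.4 kcal/mol.

Taken at ωB97M-V/def2-TZVP, the reaction energy is -5.7 kcal/mol in the dimethoxymethyl member's case and -4.8 kcal/mol in the 3-cyanophenyl member's: a difference of 0.9 kcal/mol, too close to call.

The 3-cyanophenyl member's reaction energy less the dimethoxymethyl member's equals the energy of an exchange on paper, in which the 3-cyanophenyl member's reaction runs forwards and the dimethoxymethyl member's backwards.

From B3LYP-D3(BJ)/def2-SVP to ωB97M-V/def2-TZVP, +2.6 kcal/mol is the shift of the dimethoxymethyl member's reaction energy and +1.1 kcal/mol that of the 3-cyanophenyl member's; with its sign, the difference is +2.4 kcal/mol before and +0.9 kcal/mol after the change, 1.5 kcal/mol apart.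

In this class, where 177 pairs of 120 reactions are counted, 0.7 kcal/mol is the median size of a difference's change, 3.1 kcal/mol that of a reaction energy's shift; in eight pairs out of ten the change is 1.6 kcal/mol or less; a lower member can be named at B3LYP-D3(BJ)/def2-SVP in 114 pairs: at ωB97M-V/def2-TZVP the same member is lower in 95, the other in none, and the call is too close in 19; that count includes this pair.

For a pair of the class that was not counted, estimate the difference at ωB97M-V/def2-TZVP by the one at B3LYP-D3(BJ)/def2-SVP; eight times out of ten the two lie within 1.6 kcal/mol; in 95 of the 114 ranked pairs the lower member stays the same; the 0.7 kcal/mol of a difference compares with 3.1 kcal/mol for a reaction energy on its own: at least double; agreement between the two settings is counted; the accuracy of either level is a separate matter.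

This pair's own difference changes by 1.5 kcal/mol between the two settings, within the rule's 1.6 kcal/mol; the ranking that can be given at B3LYP-D3(BJ)/def2-SVP, with the dimethoxymethyl member lower, is too close to call at ωB97M-V/def2-TZVP.

How often such an estimate holds was counted on some computed cases of the class; for further cases it may hold less often.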